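A: The structures: `C1(CCN(C)CC1)=NOC[C:1]#[CH:6].[N:3](=[N+:4]=[N-:2])C1CCCCC1>>C1C(=NOC[c:1]2[cH:6][n:3]([n:4][n:2]2)C2CCCCC2)CCN(C)C1`. The forecaster judged the alkyne to be essentially unactivated, and it reasoned that the propargylic oxygen would withdraw only weakly through the methylene group.

B: What about the oxime ether and the ring nitrogen?

A: The forecaster thought both too remote to take part.

B: What did the forecaster have in hand?

A: The forecaster had the structures, the bonds that change, the method and what was asked, but no number.

B: And what is the step as drawn?

A: This is a cycloaddition of an azide to a terminal alkyne that gives the 1,4-triazole. In the drawn alkyne, C6 bears hydrogen and C1 bears the methylene arm. In the drawn azide, N3 bears the cyclohexyl ring and N2 is the terminal nitrogen. C6-N3 and C1-N2 form.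

B: How high should the barrier be?

A: The forecaster expected it to be close to that of a simple alkyl azide adding to a simple terminal alkyne. It reasoned that most of that barrier would be the cost of bending azide and alkyne out of linearity, only partly repaid by early bond formation. It expected contact between the cyclohexyl ring and the substrate chain to lower the barrier slightly, and the lack of any activating group should keep it from dropping much.

B: And the two forming bonds?

A: The forecaster reasoned that C6 with only its hydrogen could approach N3 closely. It expected C1 to be more encumbered by its substituent and N2 to have a more diffuse terminal character. It expected C1-N2 to be the longer forming bond at the saddle point.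

B: Now the calculation.

A: Both geometries and energies stem from OrbMol v2, which is a neural network potential. The potential stands in for ωB97M-V with def2-TZVPD. Energies and geometries both include a correction from a small network trained on similar steps at the potential's target DFT level. Counting starts at the separate molecules, with gas-phase electronic energy. For this step the computation gives a barrier that comes to 19.1 kcal/mol. The blind forecast of 20.0 kcal/mol for the barrier lies 0.9 kcal/mol over the calculated value. The barrier belongs to one starting conformer.

B: And the two sides of the reaction?

A: Between them stands a reaction energy that comes to -76.3 kcal/mol, between the isolated, relaxed molecules of the two sides.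

B: How far have the bonds changed at the transition state?

A: GFN2-xTB supplied the Wiberg bond orders and the charges. The forming bonds appear as C6-N3 with a bond order of 0.27 in the transition state and C1-N2 with a bond order of 0.26. The alkyne and azide bonds show C6-C1 with a bond order of 2.59, N3-N4 with a bond order of 1.46 and N4-N2 with a bond order of 2.10.

B: What are the new bonds in the product?

A: The product has C6-N3 measuring 1.35 Å at the path's end and C1-N2 at 1.36 Å at the product end.

B: And the lengths at the transition state?

A: The optimised structure shows C6-N3 measuring 2.10 Å at the saddle. The forecast of 2.08 Å for C6-N3 is 0.02 Å shorter than the calculated value. The other forming bond appears as C1-N2 at 2.18 Å in the transition state. The guess of 2.20 Å for C1-N2 is 0.02 Å longer than the calculated value.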